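How far along its path does the saddle point of this step lie, and does the step go with its class?

Begin with the ring of atoms in which the bonds change, and take it from the reaction as drawn: `C/[N:2]=[N+:1](\C)[N-:9]c1cc(F)cc(F)c1.Br[C:4]#[CH:6]>>C[N:2]1[N:1](C)[N:9](c2cc(F)cc(F)c2)[C:4](Br)=[CH:6]1`. The step drawn here, read from left to right, is a 1,3-dipolar cycloaddition of an azimine to an alkyne.

Let us go round those atoms one at a time. One partner, the azimine `C/[N:2]=[N+:1](\C)[N-:9]c1cc(F)cc(F)c1`, holds a chain of three nitrogen atoms: N2, N1 and N9. N2 is doubly bonded to N1 and carries a methyl group. N1, the middle atom of the chain, carries the formal positive charge and a methyl group of its own. N9, at the other end of the chain, carries the formal negative charge and an aryl group: a phenyl ring joined to N9 through one carbon, with a fluorine atom on each of its two meta positions. The other partner, the alkyne `[CH:6]#[C:4]Br`, has just two carbon atoms joined by a triple bond. C4 bears a bromine atom and C6 bears a hydrogen atom.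

Now match the ends of the nitrogen chain to the two alkyne carbons. N2-C6 forms, joining the methyl-bearing nitrogen to the hydrogen-bearing carbon. N9-C4 forms, joining the aryl-bearing nitrogen to the bromine-bearing carbon. Those are the two new bonds, and at the saddle point the reacting atoms N2, N1, N9, C4 and C6 make up a ring of five atoms. N2-N1 drops to a single bond. C6-C4, a triple bond in the alkyne, stands as a double bond in the product. N1-N9 is drawn as a single bond on both sides of the arrow.

Every substituent stays on its own atom through the step. The product, `C[N:2]1[CH:6]=[C:4](Br)[N:9](c2cc(F)cc(F)c2)[N:1]1C`, carries formal charges on none of its atoms. In it N2, N1 and N9 remain bonded in a row, with a methyl group on N2, a methyl group on N1 and the aryl group on N9. C4, bonded to N9, holds the bromine atom, which places bromine and aryl on neighbouring atoms. C6, bonded to N2, holds the hydrogen atom.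

Energies are electronic, at B3LYP-D3(BJ)/def2-SVP in the gas phase, counted from the complex of the two partners; how far a bond has come means the share made of its change in Wiberg bond order between the path's two ends. 17.2 kcal/mol up to the saddle point, -46.8 kcal/mol from end to end of the path. The saddle point has N2-C6 at 2.03 Å (bond order 0.39) and N9-C4 at 2.34 Å (bond order 0.24). 29%: so far, on the mean, the two forming bonds have come at the saddle point; over 158 steps of the class, computed alike, the median is 30%, and the middle eight tenths run from 28% to 32%: this step lies at the lower edge of that span, within a point of its end. Of these steps the half with a reaction energy of -51.5 kcal/mol or under has its saddle points at a median of 29%, the other half at 30%: within a point of each other: in this class the two halves do not part; this step is of the less downhill half. Three classes, computed alike and ordered by their median reaction energies, each with that median and, behind it, the median of how far the bonds have come at its saddle points: this step's class, 158 steps: -51.5 kcal/mol, 30%; a 1,3-dipolar cycloaddition of a sulfine (a thiocarbonyl oxide) to an alkene, 299 steps: -30.6 kcal/mol, 37%; a loss of carbon monoxide from a pyrrole-2,3-dione to an imidoylketene, 49 steps: +39.7 kcal/mol, 75%. In this step's class the bonds have come within 2 points of the class's median in eight of ten or more of the steps: so much to allow for on a next step of the class. At the more reliable ωB97M-V/def2-TZVP the median reaction energy for the 1,3-dipolar cycloaddition of a sulfine to an alkene would be about -27 kcal/mol in place of -30.6 kcal/mol. At ωB97M-V/def2-TZVP the median reaction energy for the loss of carbon monoxide from a pyrrole-2,3-dione to an imidoylketene would be about +31 kcal/mol in place of +39.7 kcal/mol.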